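How high is the barrier to the first change of shape in this ring? The structure in question is `c1(ccc(O)cc1)C(=O)[N:8]([C@@H:4]1[CH2:1][CH2:7][CH2:2][CH2:3][C@H:5]1[N:6](CC=C)C)C`. What happens here is a cyclohexane ring leaving its chair. The moving part is the ring itself, C5-C3-C2-C7-C1-C4, closed by the bond C4-C5. C5 carries N6, with its allyl and methyl groups, and C4 carries N8, with its methyl and hydroxybenzoyl groups. In the chair, N6 on C5 is equatorial and N8 on C4 is equatorial. Both geometries and energies were computed with OrbMol v2, which is a neural network potential.

The forecaster began from the bare ring, whose passage from chair to twist-boat set the baseline, and asked how far the neighbouring nitrogen groups shifted it. In the starting chair it saw N6 and N8 gauche on adjacent carbons, with the allyl methyl amine and the bulky benzamide already pressed together and the amide plane probably turned away from the amine. It then pictured a half-chair-like crest in which torsions around C3-C2-C7-C1 flattened at the far side of the ring, leaving the substituted bond staggered and the barrier near the parent value. It mistakenly thought that any eclipsing about C4-C5 would have pushed the groups together (such eclipsing in fact moves these trans groups apart), so it judged that the ring would avoid that route. In the twist-boat it let both groups stay pseudo-equatorial, with the torsion between N6 and N8 opening enough to relieve part of the gauche strain while the amide and allyl arm relaxed and kept some dispersion contact. It therefore predicted an end point a little below the parent gap and a barrier essentially unchanged or marginally lower.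

A chair stands at the start and a boat-like form at the end. Gas-phase electronic energy is meant, counted from the starting form. The path passes over a saddle point 10.7 kcal/mol above the start. The path began from one starting conformer. The guess of 10.5 kcal/mol for the barrier came out 0.2 kcal/mol too low. At the saddle point the ring's puckering amplitude comes to 0.61 Å; it is 0.59 Å in the chair and 0.78 Å in the boat-like form. Counted from the start, the final form is 6.4 kcal/mol higher. On end minus start the forecaster offered 5.0 kcal/mol, which is 1.4 kcal/mol too low. The same profile carries a return barrier of 4.3 kcal/mol. The potential stands in for ωB97M-V/def2-TZVPD. Every bond of the drawing stays in place along the path, from the ring carbons to the allyl arm and the hydroxybenzoyl group. The other chair lies beyond this step and was not calculated.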